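`CCO[C@:8]12[C@H](S(C)(=O)=O)[C@@H](C)[C@H:7]([N:9]=[N:6]1)[N:2]=[N:5]2`

Look at the two bridgehead carbons, C7 and C8, in `CCO[C@:8]12[C@H](S(C)(=O)=O)[C@@H](C)[C@H:7]([N:9]=[N:6]1)[N:2]=[N:5]2>>CCO[C:8]1=[N:6][N:9]=[CH:7][C@H](C)[C@H]1S(C)(=O)=O.[N:2]#[N:5]`. What sits on them? C8 carries the ethoxy group, C7 a hydrogen. Go one atom further out: the carbon next to C8 bears the methylsulfonyl group, the carbon next to C7 bears a methyl group, and these two carbons make up one bridge. The other two bridges are pairs of nitrogens, N2 with N5 and N6 with N9.

Which bonds have to go? You can read that off the product side: C8-N5 and N2-C7 break, and N2 with N5 leaves as dinitrogen. C8-N6 rises to a double bond, C7-N9 rises to a double bond, N2-N5 rises to a triple bond, and N9-N6 drops to a single bond. What stays behind is a six-membered ring. The step drawn here, read from left to right, is a retro-Diels-Alder loss of dinitrogen from the bridged adduct of an azine and an alkene or allene.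

The saddle point and the minima on both sides were optimised at B3LYP-D3(BJ)/def2-SVP in the gas phase, and every other level here is a single point on those structures. So you have two questions. How high is the barrier to losing dinitrogen, and how far does that number differ from level to level? Energies are given in electronic energy at B3LYP-D3(BJ)/def2-SVP in the gas phase and a barrier is counted from the reactant at its lowest located minimum, unless something else is named. At the level of the geometry, the step has a barrier of 4.9 kcal/mol at B3LYP-D3(BJ)/def2-SVP in the gas phase, in electronic energy, above the reactant at its lowest located minimum. The first single point assigns it a barrier of 7.5 kcal/mol at PBE0-D3(BJ)/def2-TZVP//B3LYP-D3(BJ)/def2-SVP in the gas phase, in electronic energy, above the reactant at its lowest located minimum. The second single point assigns it a barrier of 8.6 kcal/mol at ωB97M-V/def2-TZVP//B3LYP-D3(BJ)/def2-SVP in the gas phase, in electronic energy, above the reactant at its lowest located minimum.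

Now, what about the reaction energies? Back at the level of the geometry, the step shows a reaction energy of -39.9 kcal/mol at B3LYP-D3(BJ)/def2-SVP in the gas phase, in electronic energy, between the separate, relaxed molecules of the two sides. The first single point comes to a reaction energy of -35.9 kcal/mol at PBE0-D3(BJ)/def2-TZVP//B3LYP-D3(BJ)/def2-SVP in the gas phase, in electronic energy, between the separate, relaxed molecules of the two sides. The second comes to a reaction energy of -42.5 kcal/mol at ωB97M-V/def2-TZVP//B3LYP-D3(BJ)/def2-SVP in the gas phase, in electronic energy, between the separate, relaxed molecules of the two sides.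

And the barrier, set against the level of the geometry? Take the levels in the same order. In electronic energy in the gas phase, the change from B3LYP-D3(BJ)/def2-SVP to PBE0-D3(BJ)/def2-TZVP//B3LYP-D3(BJ)/def2-SVP raises the barrier, counted from the reactant at its lowest located minimum, by 2.6 kcal/mol. For the second single point, in electronic energy in the gas phase, the change from B3LYP-D3(BJ)/def2-SVP to ωB97M-V/def2-TZVP//B3LYP-D3(BJ)/def2-SVP raises the barrier, counted from the reactant at its lowest located minimum, by 3.7 kcal/mol.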